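I start with what is drawn. The diene is `CS(=O)(=O)/[CH:7]=[CH:3]/[CH:4]=[CH2:1]`. A methylsulfonyl group sits on C7, and the other end, C1, is a plain methylene. The partner is `O=C[CH:6]=[CH2:5]`. Its formyl group sits on C6, and C5 is a methylene end. The product is `CS(=O)(=O)[C@H:7]1[CH:3]=[CH:4][CH2:1][CH2:5][C@@H:6]1C=O`. I read the bonds off these drawings. C1-C5 forms. C7-C6 forms. C4-C3 rises to a double bond. C1-C4 drops to a single bond, C3-C7 drops to a single bond, C5-C6 drops to a single bond. In the product the sulfonyl group and the formyl group stand on neighbouring ring carbons. The reacting atoms form a ring of six atoms at the transition state, and the path is the exo one with the formyl group s-cis to the C5-C6 double bond.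

How high is the climb? The forecaster reasoned that the sulfonyl group pulls electrons out of the diene. It reasoned that the formyl group does the same to the alkene. With both partners short of electrons, the frontier orbitals should pair poorly, so the barrier was expected to be at or above that of an unsubstituted pair. For the reaction energy the forecaster argued that turning two pi bonds into two sigma bonds should release energy. It thought that both partners would give up conjugation, and that this should trim the release.

Now I need a convention: barriers are counted from the separated molecules; unless something else is named they are given in electronic energy, in the gas phase, at ωB97M-V/def2-TZVP//B3LYP-D3(BJ)/def2-SVP. For this saddle point I get a 15.7 kcal/mol barrier in electronic energy above the separated molecules at ωB97M-V/def2-TZVP//B3LYP-D3(BJ)/def2-SVP in the gas phase. On the height of the climb: the blind forecast of 24.0 kcal/mol for the barrier in electronic energy above the separated molecules at ωB97M-V/def2-TZVP//B3LYP-D3(BJ)/def2-SVP in the gas phase came out 8.3 kcal/mol too high. Across the whole step I find a reaction energy of -47.1 kcal/mol in electronic energy between the separate, relaxed molecules of the two sides at ωB97M-V/def2-TZVP//B3LYP-D3(BJ)/def2-SVP in the gas phase. The blind forecast of -34.0 kcal/mol for the reaction energy in electronic energy between the separate, relaxed molecules of the two sides at ωB97M-V/def2-TZVP//B3LYP-D3(BJ)/def2-SVP in the gas phase came out 13.1 kcal/mol too high.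

Next question: from where do I count? With the other starting point, the calculation finds a 19.5 kcal/mol barrier in electronic energy above the complex of the two partners at ωB97M-V/def2-TZVP//B3LYP-D3(BJ)/def2-SVP in the gas phase. At the geometry's own level, counted from the complex of the two partners the barrier in electronic energy at B3LYP-D3(BJ)/def2-SVP in the gas phase is 7.9 kcal/mol higher than counted from the separated molecules. The depth of the complex is no sharp number here: in a double-zeta basis close partners borrow each other's basis functions, and that lowers both the complex and the transition state by a few kcal/mol against the separated molecules.

Then the level. I keep the structures fixed: with the saddle point and the minima on both sides kept as optimised at B3LYP-D3(BJ)/def2-SVP, the barrier in electronic energy above the separated molecules in the gas phase comes to 7.0 kcal/mol at B3LYP-D3(BJ)/def2-SVP, 18.6 kcal/mol at B3LYP/6-31G(d), 11.9 kcal/mol at M06-2X/6-311+G(d,p) and 15.7 kcal/mol at ωB97M-V/def2-TZVP.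

Solvent comes as the closing item. For toluene, going from the gas phase to the SMD (solvation model based on density) continuum model of toluene at B3LYP-D3(BJ)/def2-SVP, in electronic energy, raises the barrier, counted from the separated molecules, by 1.2 kcal/mol. For acetonitrile, going from the gas phase to the SMD (solvation model based on density) continuum model of acetonitrile at B3LYP-D3(BJ)/def2-SVP, in electronic energy, raises the barrier, counted from the separated molecules, by 2.0 kcal/mol.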